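`O=[C:8]=[C:4](F)F.C[Si](C)(C)[C:7]#[CH:5]>>C[Si](C)(C)[C:7]1=[CH:5][C:8](=O)[C:4]1(F)F`

`O=[C:8]=[C:4](F)F.Cl[C:7]#[CH:5]>>O=[C:8]1[C:4](F)(F)[C:7](Cl)=[CH:5]1`

The pair shown is made of two reactions of a single class: from left to right as drawn, a [2+2] cycloaddition of a ketene with an alkyne to a cyclobutenone each time.

The trimethylsilyl member and the chloro member share one partner on the left-hand side: the ketene, whose C8 carries the oxygen and whose C4 carries two fluorines. With it stands a terminal alkyne with the triple bond C5-C7, where C5 bears a hydrogen. On the right-hand side of each reaction stands one molecule, a cyclobutenone whose four-membered ring runs through C4, C7, C5 and C8. That side has two bonds that the left-hand side lacks: C4-C7 forms, and C8-C5 forms. The double bond C4-C8 of the ketene drops to a single bond, and the triple bond C5-C7 is drawn as a double bond in the ring. The one group that is changed stands on C7: the trimethylsilyl member has a trimethylsilyl group there, bonded through silicon, and the chloro member has a chlorine atom. On the left-hand side this group sits on the alkyne carbon C7, next to C5. On the right-hand side it sits on the ring carbon C7, bonded to C4 and C5, and so on each side it stands on an atom whose bonds change.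

Only the level changes; the reaction energies stay electronic and in the gas phase; one definition serves both members: right-hand side less left-hand side, taken between the separate, relaxed molecules of the two sides; the same structures, those optimised at B3LYP-D3(BJ)/def2-SVP, are used at both levels; a difference of 1.0 kcal/mol or less is too close to call; above that, the lower reaction energy is the more negative or less positive one.

The trimethylsilyl member has a reaction energy of -68.7 kcal/mol at B3LYP-D3(BJ)/def2-SVP, the chloro member one of -78.0 kcal/mol: a difference of 9.3 kcal/mol, and the chloro member lies lower.

The reaction energies at ωB97M-V/def2-TZVP are -66.9 kcal/mol (the trimethylsilyl member) and -78.0 kcal/mol (the chloro member), so that the chloro member lies 11.1 kcal/mol lower.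

On paper, the chloro member's reaction forwards and the trimethylsilyl member's backwards add up to an exchange, whose energy is the chloro member's reaction energy less the trimethylsilyl member's.

From B3LYP-D3(BJ)/def2-SVP to ωB97M-V/def2-TZVP, +1.8 kcal/mol is the shift of the trimethylsilyl member's reaction energy and 0.0 kcal/mol that of the chloro member's; that takes the difference from -9.3 kcal/mol to -11.1 kcal/mol: a change of 1.8 kcal/mol.

In this class, where 63 pairs of 55 reactions are counted, by size, reaction energies shift by 2.0 kcal/mol in the median and differences change by 0.8 kcal/mol; eight in ten differences change by no more than 2.1 kcal/mol; 57 pairs can be ranked at B3LYP-D3(BJ)/def2-SVP, and at ωB97M-V/def2-TZVP the ranking is unchanged in 52, reversed in none and lost, as too close, in 5; this pair was itself counted.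

If the pair is a new one of this class, the difference at ωB97M-V/def2-TZVP can be put equal to the one at B3LYP-D3(BJ)/def2-SVP, a rule that is off by 2.1 kcal/mol or less eight times out of ten; the ranking is kept in 52 of 57 ranked pairs; for a single reaction energy the median shift is 2.0 kcal/mol, two times the difference's 0.8 kcal/mol or more; the 2.1 kcal/mol reflects how the differences scatter, not how accurate either level is.

This pair: a change of 1.8 kcal/mol in the difference, within the 2.1 kcal/mol that covers eight pairs in ten; and the chloro member keeps the lower reaction energy from B3LYP-D3(BJ)/def2-SVP to ωB97M-V/def2-TZVP.

How often such an estimate holds was counted on some computed cases of the class; for further cases it may hold less often.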